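Two bonds have to be made and two broken in the reaction `C[C:9]1=[CH:3][CH2:6][CH2:8][CH:12]=[C:7]1C=O.Cl[C:10]#[CH:11]>>C[c:9]1[cH:3][cH:6][cH:8][cH:12][c:7]1C=O.Cl[CH:10]=[CH2:11]`: H6-C11 and H8-C10 are new on the product side, while H6-C6 and C8-H8 are gone. As drawn, from left to right, this step is a transfer of two hydrogens from a cyclohexadiene to an alkyne, drawn as one step. The cyclohexadiene `C[C:9]1=[CH:3][CH2:6][CH2:8][CH:12]=[C:7]1C=O` is a six-membered ring with two carbon-carbon double bonds. A methyl group stands on C9 and a formyl group on C7, and these two carbons are ring neighbours. C9 is double-bonded to C3, and C7 to C12. C6 and C8 are adjacent methylene carbons, joined to C3 and C12 respectively, and they complete the ring. The alkyne `[CH:11]#[C:10]Cl` is chloroethyne: C10 bears the chlorine, C11 bears one hydrogen, and a triple bond joins them. In the product `[CH2:11]=[CH:10]Cl`, chloroethene, C10 carries the chlorine beside the former H8, C11 is a methylene end holding the former H6, and C11-C10 is drawn double. The other product, `C[c:9]1[cH:3][cH:6][cH:8][cH:12][c:7]1C=O`, is a benzaldehyde with its methyl group on the ring carbon next to the formyl group. In its benzene ring, C6-C8, C6-C3 and C8-C12 gain double-bond character, and C12-C7 and C9-C3 are no longer localised double bonds. Both levels are run on one set of geometries, from B3LYP-D3(BJ)/def2-SVP; reaction energies are differences between the separate, relaxed molecules of the two sides; the comparison is of electronic energies in the gas phase. For this step the calculation gives a reaction energy of -55.2 kcal/mol at M06-2X/def2-TZVP and of -56.1 kcal/mol at ωB97M-V/def2-TZVP; that is a shift of -0.9 kcal/mol. Over 46 counted steps of this class, the shift has its median at -0.8 kcal/mol; -1.2 kcal/mol to -0.2 kcal/mol holds eight of ten; this step is not among those counted; it lies inside that span. For a further step of this class, the reaction energy at ωB97M-V/def2-TZVP is estimated as the one at M06-2X/def2-TZVP less 0.8 kcal/mol, with a margin of 0.6 kcal/mol, that span's farthest reach from its median; the margin tells how well the one level can stand in for the other in this class, not how accurate either is; 0.6 kcal/mol of margin on a median of 0.8 kcal/mol is more than half: what carries to a further step is the direction of the shift more than its size. For this step the rule yields -55.2 kcal/mol less 0.8 kcal/mol, that is -56.0 kcal/mol; the calculation at ωB97M-V/def2-TZVP has -56.1 kcal/mol; the difference, 0.1 kcal/mol, is inside the margin; the rule aside, 0.9 kcal/mol separates the value at M06-2X/def2-TZVP from the value at ωB97M-V/def2-TZVP.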